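`COCC[C:3](C)=[O+:5][BH-:1](C)C`

Start with what sits on the reacting atoms. Boron B1 carries H1 and two methyl groups, and it is bonded to O5. O5 is drawn with a double bond to C3, with a formal plus charge on oxygen and a formal minus charge on boron. C3 bears a methyl group and a chain of two methylene units that ends in a methoxy group. Here is the step as drawn: `COCC[C:3](C)=[O+:5][BH-:1](C)C>>COCC[C@@H:3](C)[O:5][B:1](C)C`. The step drawn here, read from left to right, is a hydride shift from boron to carbon in the Lewis adduct of a borane and a carbonyl compound. Which bonds must change? H1-C3 forms, B1-H1 breaks, and C3-O5 drops to a single bond.

What would you expect from these structures alone? The forecaster reasoned that the two methyl groups on B1 would make H1 fairly available. It thought that H1 already sat close to C3. It judged that the charged reactant was poised to collapse. And what about the far end of the step? The forecaster argued that a carbon-hydrogen bond and a full boron-oxygen covalent bond would replace a weak boron-hydrogen bond and a dative contact. It reasoned that the separation of charge would be quenched as well. The step should therefore run downhill.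

Now let us put numbers on the step. What follows is electronic energy at ωB97M-V/def2-TZVP on geometries from B3LYP-D3(BJ)/def2-SVP in the gas phase wherever nothing else is named, with each barrier counted from the reactant at its lowest located minimum. How high is the climb? The calculation arrives at a barrier in electronic energy above the reactant at its lowest located minimum at ωB97M-V/def2-TZVP//B3LYP-D3(BJ)/def2-SVP in the gas phase that comes to 13.0 kcal/mol. The blind forecast of 13.0 kcal/mol for the barrier in electronic energy above the reactant at its lowest located minimum at ωB97M-V/def2-TZVP//B3LYP-D3(BJ)/def2-SVP in the gas phase came out exactly right, which counts as a hit.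

Does that figure depend on the level of theory? Keep the geometries, change the method, and compare. On the geometries optimised at B3LYP-D3(BJ)/def2-SVP, the saddle point's and those of the minima on both sides, the barrier in electronic energy above the reactant at its lowest located minimum in the gas phase comes to 13.4 kcal/mol at B3LYP-D3(BJ)/def2-SVP, 14.9 kcal/mol at B3LYP/6-31G(d), 12.9 kcal/mol at B3LYP-D3(BJ)/6-31G(d) and 13.0 kcal/mol at ωB97M-V/def2-TZVP. Now take each shift on its own. Going from B3LYP-D3(BJ)/def2-SVP to B3LYP/6-31G(d)//B3LYP-D3(BJ)/def2-SVP, in electronic energy in the gas phase, raises the barrier, counted from the reactant at its lowest located minimum, by 1.5 kcal/mol. Going from B3LYP-D3(BJ)/def2-SVP to B3LYP-D3(BJ)/6-31G(d)//B3LYP-D3(BJ)/def2-SVP, in electronic energy in the gas phase, moves the barrier, counted from the reactant at its lowest located minimum, by 0.5 kcal/mol, which counts as about the same.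

Where does the step lead? The path ends with a -39.8 kcal/mol reaction energy in electronic energy between the minima at the two ends of the path at ωB97M-V/def2-TZVP//B3LYP-D3(BJ)/def2-SVP in the gas phase. The calculation adds a -39.3 kcal/mol reaction energy in electronic energy between the minima at the two ends of the path at B3LYP-D3(BJ)/def2-SVP in the gas phase. The step also has a -40.3 kcal/mol reaction energy in electronic energy between the separate, relaxed molecules of the two sides at ωB97M-V/def2-TZVP//B3LYP-D3(BJ)/def2-SVP in the gas phase. The blind forecast of -40.0 kcal/mol for the reaction energy in electronic energy between the separate, relaxed molecules of the two sides at ωB97M-V/def2-TZVP//B3LYP-D3(BJ)/def2-SVP in the gas phase came out 0.3 kcal/mol too high, which counts as a hit.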